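`COC(=O)[C@@H:4](C)[C:7](=O)[CH:2]=[N+:9]=[N-:3]`

Three bonds have to be made or broken here, C4-C2, C4-C7 and C2-N9, in the reaction drawn as `COC(=O)[C@@H:4](C)[C:7](=O)[CH:2]=[N+:9]=[N-:3]>>COC(=O)[C@@H:4](C)[CH:2]=[C:7]=O.[N:9]#[N:3]`. The step drawn here, read from left to right, is a Wolff rearrangement.

The reactant `COC(=O)[C@@H:4](C)[C:7](=O)[CH:2]=[N+:9]=[N-:3]` has a methyl ester at one end and a diazo ketone at the other. C4 links the two: it is a drawn stereocentre that carries one hydrogen, a methyl group and the ester carbonyl carbon, and its fourth bond goes to C7, the ketone carbon. C7 bears the ketone oxygen and has a single bond to C2. C2 carries one hydrogen and a double bond to N9, and N9 has a double bond to N3. N9 has the formal positive charge and N3 the formal negative charge.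

The product side holds two molecules: the ketene `COC(=O)[C@@H:4](C)[CH:2]=[C:7]=O` and dinitrogen `[N:9]#[N:3]`. C4-C2 is the new bond, as C4 passes from C7 to C2. C4-C7 breaks, and C2-N9 breaks. C7-C2 rises to a double bond, which gives C7 two double bonds, one to C2 and one to its oxygen. N9 and N3 form a neutral molecule with a triple bond and no formal charges.

The two levels differ in how the energy is computed, not in the structures: the geometries are those of B3LYP-D3(BJ)/def2-SVP; reaction energies are differences between the separate, relaxed molecules of the two sides; the energies are electronic, in the gas phase. From M06-2X/def2-TZVP to ωB97M-V/def2-TZVP this step's reaction energy goes from -31.1 kcal/mol to -32.6 kcal/mol: a shift of -1.5 kcal/mol. Among the 110 steps counted for this class, shifts run from -1.6 kcal/mol to -1.2 kcal/mol in eight cases of ten, with a median of -1.4 kcal/mol; this step is among those counted and lies inside that span. With a further step of this class in hand, the estimate of the reaction energy at ωB97M-V/def2-TZVP is the value at M06-2X/def2-TZVP less 1.4 kcal/mol, give or take 0.2 kcal/mol, as far as that span reaches from the median; it is the shift's spread that the margin measures: how near either level comes to the true value is another matter. On this step: -31.1 kcal/mol less 1.4 kcal/mol gives -32.5 kcal/mol, against -32.6 kcal/mol at ωB97M-V/def2-TZVP; the difference, 0.1 kcal/mol, is inside the margin.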